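How far along its path does the saddle point of this step lie, and where does that place the step within its class?

At the reactant end of the path, before any bond has started to change, the two molecules are intact, as drawn on the left of `COC(=O)[c:5]1[n:4][cH:2][cH:9][n:11][n:1]1.CC[C:7](C)=[CH2:10]>>CC[C@:7]1(C)[C@H:9]2[CH:2]=[N:4][C@:5](C(=O)OC)([N:1]=[N:11]2)[CH2:10]1`. As drawn, from left to right, this step is a Diels-Alder reaction of an azine with an alkene.

The azine, `COC(=O)[c:5]1[n:4][cH:2][cH:9][n:11][n:1]1`, is a six-membered ring of three carbons and three nitrogens. Going round it from the substituted carbon gives C5, N4, C2, C9, N11 and N1, and N1 is bonded back to C5. C5 carries a methyl ester group through its carbonyl carbon and has no hydrogen. Its two ring neighbours are both nitrogens, N1 and N4. C2 and C9 each carry one hydrogen, and C9 stands between C2 and N11. The alkene, `[CH2:10]=[C:7](C)CC`, has its double bond between C7 and C10. C10 is a methylene end with two hydrogens and no other group. C7 carries a methyl group and an ethyl group and has no hydrogen.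

C5 and C9 stand opposite each other in the azine ring, and these are the two ring atoms that take up the alkene. Two bonds form, C5-C10 and C9-C7, and no bond breaks outright as drawn. The ester-bearing carbon is joined to the methylene end, and the ring carbon with a hydrogen is joined to the carbon with the methyl and ethyl groups. C10-C7 drops to a single bond. Each of C5-N1, C5-N4, N11-C9 and C2-C9 drops to a single bond. N1-N11 rises to a double bond, and N4-C2 rises to a double bond.

The product end of the path is `CC[C@@:7]1(C)[CH2:10][C@:5]2(C(=O)OC)[N:4]=[CH:2][C@H:9]1[N:11]=[N:1]2`, a bicyclic structure with C5 and C9 as its bridgeheads. Three bridges of two atoms join them: N4 and C2, N1 and N11, C10 and C7. In this structure C5 carries the ester group, N1, N4 and C10, while C9 carries its hydrogen, N11, C2 and C7. C7 carries the methyl and ethyl groups, C9 and C10, and C10 remains a methylene between C5 and C7.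

At B3LYP-D3(BJ)/def2-SVP in the gas phase: electronic energies, counted from the complex of the two partners; a bond's progress is the share made of its change in Wiberg bond order between the path's two ends. 22.3 kcal/mol is the barrier, -6.3 kcal/mol the reaction energy. The saddle point in numbers: C5-C10 2.09 Å (bond order 0.43) and C9-C7 2.18 Å (bond order 0.37). 43%: so far, on the mean, the two forming bonds have come at the saddle point; over 210 steps of the class, computed alike, the median is 42%, and the middle eight tenths run from 39% to 44%: this step lies at the upper edge of that span, within a point of its end. These steps split at their median reaction energy, -7.0 kcal/mol: the more downhill half has its saddle points at a median of 41%, the other half at 43%: in this class the bonds have come less far at the saddle points of the more downhill steps; this step is of the less downhill half. Over 87 classes computed alike the classes' saddle points lie at a median of 27% in the most downhill third of the classes, by their median reaction energies (-107.9 kcal/mol to -31.5 kcal/mol), of 39% in the middle third and of 51% in the third at the uphill end (-9.5 kcal/mol to +39.7 kcal/mol); this step's class, at -7.0 kcal/mol, stands in the last third; for related steps textbooks know this direction, the more downhill the earlier the saddle point, as the Hammond postulate. Eight of ten or more of the steps of this step's class keep within 3 points of its median; allow for as much on a next step of the class; less far the more downhill that next step is. B3LYP-D3(BJ)/def2-SVP puts this step's reaction energy too high: on the same geometries ωB97M-V/def2-TZVP gives -12.9 kcal/mol. At ωB97M-V/def2-TZVP the median reaction energy for this step's class would be about -13 kcal/mol in place of -7.0 kcal/mol.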